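Student: If a paper quotes one barrier for this cycloaddition, how far does that number depend on the level it was obtained at?

Tutor: Let us begin with the molecules. The first is `C[N-:5][N+:6]#[C:3]C(F)(F)F`. Its reacting atoms are C3, N6 and N5 in a row: C3 carries the trifluoromethyl group, N5 carries a methyl group and the formal negative charge, and N6 between them carries the formal positive charge. The second is `C[C:7]#[C:9]CO`, an alkyne whose carbon C7 bears a methyl group and whose carbon C9 bears the hydroxymethyl group. The product is `C[n:5]1[n:6][c:3](C(F)(F)F)[c:7](C)[c:9]1CO`, a five-membered ring as drawn. To get there, C3-C7 forms and N5-C9 forms, so the trifluoromethyl group ends up next to the methyl group of C7, and the methyl group on N5 next to the hydroxymethyl group. At the saddle point the reacting atoms form a ring of five atoms.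

The saddle point and the minima on both sides were optimised at B3LYP-D3(BJ)/def2-SVP; every other level is a single point on those structures. A word on conventions: energies are given in electronic energy at B3LYP-D3(BJ)/def2-SVP in the gas phase, unless something else is named, and a barrier is counted from the separated molecules.

Two questions are open. Which way does each of the other levels shift the barrier, and by how much? And how high is the barrier at each of them?

The shifts come before the barriers. Keeping the functional and changing the basis set, set against B3LYP-D3(BJ)/def2-SVP, B3LYP-D3(BJ)/6-31G(d)//B3LYP-D3(BJ)/def2-SVP lowers the barrier, counted from the separated molecules, by 1.5 kcal/mol, both in electronic energy in the gas phase. With another functional on that second basis set, set against B3LYP-D3(BJ)/def2-SVP, M06-2X/6-31G(d)//B3LYP-D3(BJ)/def2-SVP raises the barrier, counted from the separated molecules, by 2.1 kcal/mol, both in electronic energy in the gas phase. Next, set against B3LYP-D3(BJ)/def2-SVP, ωB97X-D/def2-SVP//B3LYP-D3(BJ)/def2-SVP raises the barrier, counted from the separated molecules, by 3.1 kcal/mol, both in electronic energy in the gas phase. For the remaining level, set against B3LYP-D3(BJ)/def2-SVP, ωB97X-D/def2-TZVP//B3LYP-D3(BJ)/def2-SVP raises the barrier, counted from the separated molecules, by 6.5 kcal/mol, both in electronic energy in the gas phase.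

Now the barriers themselves, in the same order of levels: keeping the structures of the saddle point and of the minima on both sides as B3LYP-D3(BJ)/def2-SVP gave them, the barrier in electronic energy above the separated molecules in the gas phase is 3.8 kcal/mol at B3LYP-D3(BJ)/def2-SVP, 2.3 kcal/mol at B3LYP-D3(BJ)/6-31G(d), 5.9 kcal/mol at M06-2X/6-31G(d), 6.9 kcal/mol at ωB97X-D/def2-SVP and 10.3 kcal/mol at ωB97X-D/def2-TZVP.

The reaction energies get a paragraph of their own. At the geometry's own level the calculation gives a -117.1 kcal/mol reaction energy in electronic energy between the separate, relaxed molecules of the two sides at B3LYP-D3(BJ)/def2-SVP in the gas phase. The second basis set yields a -116.6 kcal/mol reaction energy in electronic energy between the separate, relaxed molecules of the two sides at B3LYP-D3(BJ)/6-31G(d)//B3LYP-D3(BJ)/def2-SVP in the gas phase. Then comes a -123.0 kcal/mol reaction energy in electronic energy between the separate, relaxed molecules of the two sides at M06-2X/6-31G(d)//B3LYP-D3(BJ)/def2-SVP in the gas phase. After it stands a -126.6 kcal/mol reaction energy in electronic energy between the separate, relaxed molecules of the two sides at ωB97X-D/def2-SVP//B3LYP-D3(BJ)/def2-SVP in the gas phase. The series closes with a -116.1 kcal/mol reaction energy in electronic energy between the separate, relaxed molecules of the two sides at ωB97X-D/def2-TZVP//B3LYP-D3(BJ)/def2-SVP in the gas phase.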